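Across `C=C[C:7]#[N+:9][O-:5].COC[C:1](C(F)F)=[O:3]>>C=C[C:7]1=[N:9][O:5][C@@:1](COC)(C(F)F)[O:3]1`, the bonds to make are C7-O3 and O5-C1, and the bonds to give up are one of the three in C7-N9 and one of the two in O3-C1. The step drawn here, read from left to right, is a 1,3-dipolar cycloaddition of a nitrile oxide to a carbonyl group. Two molecules stand on the left. One, `C=C[C:7]#[N+:9][O-:5]`, is a nitrile oxide with a vinyl group on its carbon, C7; C7 is triple-bonded to N9, which has the formal positive charge, and N9 is joined to O5, which has the formal negative charge. The other, `COC[C:1](=[O:3])C(F)F`, is a ketone: C1 is double-bonded to O3 and carries a methoxymethyl group and a difluoromethyl group. One molecule stands on the right, `C=C[C:7]1=[N:9][O:5][C@@:1](COC)(C(F)F)[O:3]1`, with no formal charges. Its five-membered ring runs C7, N9, O5, C1, O3 and back to C7, and holds two oxygens, one nitrogen and two carbons. In that ring, C7 is double-bonded to N9 and single-bonded to O3. C1 now holds two ring oxygens along with its two side groups, and it is a stereocentre, drawn with one definite configuration.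

All energies are electronic energies in the gas phase; a reaction energy is the difference between the separate, relaxed molecules of the two sides; one set of geometries, optimised at B3LYP-D3(BJ)/def2-SVP, serves both levels. This step's reaction energy reads -37.9 kcal/mol at B3LYP-D3(BJ)/def2-SVP and -32.1 kcal/mol at B3LYP-D3(BJ)/def2-TZVP; the shift is +5.8 kcal/mol. Within the class, over 73 counted steps, the median shift is +3.9 kcal/mol and eight of ten fall between +2.8 kcal/mol and +4.9 kcal/mol; this step is among those counted and lies over that span. For a further step in this class, add 3.9 kcal/mol to its reaction energy at B3LYP-D3(BJ)/def2-SVP to estimate the one at B3LYP-D3(BJ)/def2-TZVP, usually to within 1.1 kcal/mol (how far that span reaches from its median); the margin tells how well the one level can stand in for the other in this class, not how accurate either is. On this step: -37.9 kcal/mol plus 3.9 kcal/mol gives -34.0 kcal/mol, against -32.1 kcal/mol at B3LYP-D3(BJ)/def2-TZVP; the difference, 1.9 kcal/mol, is outside the margin.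

How often such an estimate holds was counted on some computed cases of the class; for further cases it may hold less often.

This step's reaction energy is better taken from ωB97M-V/def2-TZVP, which on the same geometries gives -44.4 kcal/mol.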